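Look first at what sits on and next to the reacting atoms in the drawing: `CC(=O)N(C)[C@@]1(C)C[C@:9]2(C)[N:8]=[N:6][C@H:3]1[N:1]=[N:5]2>>CC(=O)N(C)[C@@]1(C)C[C:9](C)=[N:8][N:6]=[CH:3]1.[N:1]#[N:5]`.

The step drawn here, read from left to right, is a retro-Diels-Alder loss of dinitrogen from the bicyclic adduct of an azine and an alkene.

C9 carries a methyl group and a ring methylene, and it has no hydrogen. C3 carries one hydrogen, and its carbon neighbour in the ring is an unlabelled carbon with a methyl group and an amide nitrogen on it. That amide nitrogen bears a methyl group and an acetyl group. The ring methylene links C9 to the same unlabelled carbon.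

The reactant, `CC(=O)N(C)[C@@]1(C)C[C@:9]2(C)[N:8]=[N:6][C@H:3]1[N:1]=[N:5]2`, is a bicycle of eight ring atoms: two bridgehead carbons joined by three bridges of two atoms each. C9 and C3 are the bridgeheads. One bridge is the nitrogen pair N8 and N6, another is the nitrogen pair N5 and N1, and the third is the carbon pair made up of the methylene and the unlabelled carbon. Each nitrogen pair is drawn with a double bond.

Two molecules stand on the product side. One is dinitrogen, `[N:1]#[N:5]`, made of N1 and N5. The other, `CC(=O)N(C)[C@]1(C)C=NN=C(C)C1`, is a six-membered ring of four carbons and two nitrogens.

Two bonds break, C9-N5 and N1-C3, and they are the two links of the N5 and N1 bridge to the bridgeheads. No pair of atoms drawn apart in the reactant is bonded on the product side; what is new is the bond type between atoms that were joined. C9-N8 rises to a double bond. C3-N6 rises to a double bond. N6-N8 drops to a single bond. N5-N1, drawn double in the reactant, is drawn triple in dinitrogen. C9 and C3 are drawn as stereocentres in the reactant; in the ring product each is a doubly bonded carbon with no stereo mark.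

The geometries come from B3LYP-D3(BJ)/def2-SVP and stay the same at both levels; reaction energies are differences between the separate, relaxed molecules of the two sides; all energies are electronic energies in the gas phase. For this step the calculation gives a reaction energy of -38.5 kcal/mol at M06-2X/def2-TZVP and of -36.9 kcal/mol at ωB97M-V/def2-TZVP; that is a shift of +1.6 kcal/mol. Within the class, over 538 counted steps, the median shift is +2.1 kcal/mol, with eight of ten between +1.8 kcal/mol and +2.5 kcal/mol; among those counted, this step lies under that span. Given a further step of the class, add 2.1 kcal/mol to the value at M06-2X/def2-TZVP, and the result estimates its reaction energy at ωB97M-V/def2-TZVP, with a margin of 0.4 kcal/mol (how far the span above reaches from its median); such a margin covers the move from one level to the other and says nothing of the error left at the second. Applied to this step, the rule turns -38.5 kcal/mol into -36.4 kcal/mol (plus 2.1 kcal/mol), against -36.9 kcal/mol at ωB97M-V/def2-TZVP, a gap of 0.5 kcal/mol, outside the margin.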